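The forecaster had the structures, the bonds that change, the level and the medium in front of it, and it saw no number of the calculation: no barrier, no length, no bond order. The reaction lay before it as drawn: `COc1ccc([CH:3]=[N+:6]([O-])[O-])cc1.[CH2:7]=[O:2]>>COc1ccc([C@@H:3]([N+:6](=O)[O-])[CH2:7][O-:2])cc1`. The step drawn here, read from left to right, is an addition of a nitronate to an aldehyde, the carbon-carbon step of the Henry reaction. Partner A is `COc1ccc([CH:3]=[N+:6]([O-])[O-])cc1`, which bears C3 and N6, and partner B is `[CH2:7]=[O:2]`, which bears O2 and C7. On the left, C3 is double-bonded to N6 and joined to a benzene ring that carries a methoxy group para to C3, while C7 is double-bonded to O2. On the right, C3 is a tetrahedral carbon bearing the ring, N6, C7 and one hydrogen. C3-C7 forms, and O2 ends as an oxygen anion on the new methylene group. C3-N6 drops to a single bond, C7-O2 drops to a single bond, and one of the bonds from N6 to oxygen rises to a double bond.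

The forecaster reasoned that C3 should act as the nucleophilic carbon and attack C7. The forecaster judged partner B an eager electrophile that would carry no donor substituent to temper it. Partner A was thought to be a stabilized and reluctant carbon nucleophile, with its charge spread over the oxygens on N6 and into the ring. The forecaster expected the loss of conjugation at C3 to weigh against the ease of bending partner B; the barrier above the complex would come from that balance. The forecaster pictured a transition state central between reactant and product, with C3 partly pyramidalized and C7 bent out of the carbonyl plane. The forming C3-C7 bond should be stretched there beyond the final single bond.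

How high does the step stand? Turning to its energy, what follows is electronic energy at ωB97M-V/def2-TZVP on geometries from B3LYP-D3(BJ)/ma-def2-SVP (with p functions on hydrogen) in a conductor-like polarizable continuum model of dimethyl sulfoxide wherever nothing else is named, with each barrier counted from the complex of the two partners; the geometries were optimised in that medium too. The path has a single stage. With the saddle point and the minima on both sides kept as optimised at B3LYP-D3(BJ)/ma-def2-SVP (with p functions on hydrogen), the barrier in electronic energy above the complex of the two partners in a conductor-like polarizable continuum model of dimethyl sulfoxide comes to 4.5 kcal/mol at B3LYP-D3(BJ)/ma-def2-SVP (with p functions on hydrogen), 5.2 kcal/mol at B3LYP-D3(BJ)/def2-TZVP, 2.1 kcal/mol at PBE0-D3(BJ)/def2-TZVP, 4.6 kcal/mol at ωB97X-D/def2-TZVP and 4.7 kcal/mol at ωB97M-V/def2-TZVP. The blind forecast of 9.0 kcal/mol for the barrier in electronic energy above the complex of the two partners at ωB97M-V/def2-TZVP//B3LYP-D3(BJ)/ma-def2-SVP (with p functions on hydrogen) in a conductor-like polarizable continuum model of dimethyl sulfoxide came out 4.3 kcal/mol too high. For the step as a whole, the calculation arrives at a reaction energy in electronic energy between the minima at the two ends of the path at ωB97M-V/def2-TZVP//B3LYP-D3(BJ)/ma-def2-SVP (with p functions on hydrogen) in a conductor-like polarizable continuum model of dimethyl sulfoxide that comes to -0.8 kcal/mol.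

What do the two partners pay to reach the shape of the saddle point? Looking at each in turn, the electronic distortion energy of partner A at B3LYP-D3(BJ)/ma-def2-SVP (with p functions on hydrogen) in a conductor-like polarizable continuum model of dimethyl sulfoxide, 8.3 kcal/mol, is smaller than that of partner B, 11.4 kcal/mol. Against that stands an electronic interaction energy of -19.9 kcal/mol between the two distorted partners at the transition state at B3LYP-D3(BJ)/ma-def2-SVP (with p functions on hydrogen) in a conductor-like polarizable continuum model of dimethyl sulfoxide. Which pair of frontier orbitals lies closer? The separate partners have the HOMO of partner A at -4.9 eV at B3LYP-D3(BJ)/ma-def2-SVP (with p functions on hydrogen) and the LUMO of partner B at -1.7 eV at B3LYP-D3(BJ)/ma-def2-SVP (with p functions on hydrogen). The gap from the HOMO of partner B to the LUMO of partner A at B3LYP-D3(BJ)/ma-def2-SVP (with p functions on hydrogen), 6.8 eV, is larger than the gap from the HOMO of partner A to the LUMO of partner B at B3LYP-D3(BJ)/ma-def2-SVP (with p functions on hydrogen), 3.2 eV.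

Energy aside, the structure itself comes next, beginning with the bond that is new. The optimised path closes with a C3-C7 distance of 1.63 Å at the product end of the path. The saddle-point geometry has a C3-C7 distance of 1.95 Å at the transition state. The forecast of 2.05 Å for C3-C7 came out 0.10 Å too long, which counts as a hit.

How far have the bonds and the electrons come at that point? For this question, the bond orders are of Wiberg's kind, in the IAO basis and the charges are IAO charges, at B3LYP-D3(BJ)/ma-def2-SVP (with p functions on hydrogen). Between the two molecules, partner A has given up 0.46 e of charge at the transition state, and partner B has taken up 0.46 e of charge at the transition state. The structure carries C3-C7 with a bond order of 0.49 at the transition state, C3-N6 with a bond order of 1.11 and C7-O2 with a bond order of 1.47. C3-C7 stands at 56% of its change in bond order. As to where the saddle point stands along the path, the blind forecast that the transition state would be central holds: the transition state is central.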